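`C1CC1[N+:1](=[CH2:5])[O-:7].C1C[CH:6]=[CH:3]O1`

Notes to self, for later. Five atoms make up the ring in which the bonds change: N1, C5, C6, C3 and O7. The step as drawn is `C1CC1[N+:1](=[CH2:5])[O-:7].C1C[CH:6]=[CH:3]O1>>C1C[C@@H:6]2[CH2:5][N:1](C3CC3)[O:7][C@@H:3]2O1`. The step drawn here, read from left to right, is a 1,3-dipolar cycloaddition of a nitrone to an alkene.

Read the left side atom by atom. N1 is the dipole's middle atom and carries the formal positive charge. It holds three things: a three-membered carbon ring, the methylene end C5 through a double bond, and O7 through a single bond. O7 carries the formal negative charge. The partner is a five-membered ring of four carbons and one oxygen, with a double bond joining C6 and C3. C3 is the alkene carbon bonded to the ring oxygen, and C6 is bonded to a ring methylene.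

Now the right side. C5-C6 forms and O7-C3 forms, so two new bonds join the partners, one at each end of the unit C5, N1, O7. C5-N1 drops to a single bond. C6-C3 drops to a single bond. The drawn product has no formal charges on N1 and O7, and N1 has three single bonds: to the three-membered ring, to C5 and to O7. The new five-membered ring holds N1, C5, C6, C3 and O7 and shares C6-C3 with the oxygen ring. C3 bears two oxygens, O7 and the ring oxygen, and C6 and C3 each keep one hydrogen.

Conventions for what comes next: unless something else is named, an energy here is an electronic energy at B3LYP-D3(BJ)/def2-SVP in the gas phase and a barrier is counted from the complex of the two partners. For the bonds, charges are IAO charges and bond orders are Wiberg bond orders in the IAO basis.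

Look at C5 and C6, and at O7 and C3, along the path. Once 26% of the stretch of the path in which the bonds change lies behind, the electronic energy at B3LYP-D3(BJ)/def2-SVP in the gas phase has come to 12.1 kcal/mol above the complex of the two partners; C5-C6 measures 2.41 Å (bond order 0.18), O7-C3 measures 2.38 Å (0.13).

Where does the transition state lie? The transition state comes at 42% of the stretch of the path in which the bonds change. How high is that point? The calculation gives a barrier of 14.7 kcal/mol above the complex of the two partners, in electronic energy at B3LYP-D3(BJ)/def2-SVP in the gas phase. Beside it stands a barrier of 17.5 kcal/mol above the complex of the two partners, in electronic energy at ωB97M-V/def2-TZVP//B3LYP-D3(BJ)/def2-SVP in the gas phase.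

The transition state is exo: the rest of the alkene's ring, the ring that holds C6 and C3, points away from the dipole's middle atom, N1.

How far have the two forming bonds come at the transition state? The two forming bonds have made 34% of their change in bond order at the transition state, on average: by that measure (under 40% early, over 60% late) it is early; where it lies on the way, in per cent of the stretch, is another measure. The path has a single stage.

How do C5-C6 and O7-C3 stand at a point beyond the transition state? Once 73% of the stretch of the path in which the bonds change lies behind, the electronic energy at B3LYP-D3(BJ)/def2-SVP in the gas phase has come to 1.0 kcal/mol below the complex of the two partners; C5-C6 measures 1.71 Å (bond order 0.86), O7-C3 measures 1.94 Å (0.58). The point at 73% of that stretch is not the path's end: its energy stands 24.9 kcal/mol above the minimum at the product end of the path. The computed path has a -25.9 kcal/mol reaction energy between the minima at the two ends of the path, in electronic energy at B3LYP-D3(BJ)/def2-SVP in the gas phase.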